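I read the drawing: `COC(=O)O[C:9]1=[C:8](C)[CH2:1]S[CH2:3]1>>COC(=O)O[c:9]1[c:8](C)[cH:1]s[cH:3]1.[H][H]`. C9 carries the oxygen of the carbonate group. C8 carries a methyl group. C9 and C8 share the ring double bond. C1 is a methylene next to C8, bonded to the sulfur, and it holds H1. C3 is a methylene next to C9, bonded to the same sulfur, and it holds H3. The ring has five atoms: C1, C3, C8, C9 and the sulfur. On the right, C9 still holds the carbonate oxygen and C8 still holds the methyl group.

Now the bonds. Two must break, H1-C1 and C3-H3. One forms, H1-H3. The two hydrogens leave as one molecule, `[H][H]`. In the ring, C1-C8 and C9-C3 gain double-bond character, and C8-C9 loses some of its own. The step drawn here, read from left to right, is a loss of dihydrogen from a five-membered ring (a 1,4-elimination across the ring).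

Three things stay open for me: where the transition state lies, how high it stands, and how the bonds move relative to each other. I fix my terms before I touch a number. Unless the sentence names something else, read every energy as electronic energy at B3LYP-D3(BJ)/def2-SVP in the gas phase and every barrier as measured from the minimum at the reactant end of the path. By bond order is meant the Wiberg bond order in the IAO basis, by charge the IAO charge.

Now the path, from the reactant end. I put my eye on H1, H3 and their carbons C1 and C3: at 7% of the stretch of the path in which the bonds change, the electronic energy at B3LYP-D3(BJ)/def2-SVP in the gas phase is 36.9 kcal/mol above the minimum at the reactant end of the path, with H1-H3 at 1.51 Å (bond order 0.07), H1-C1 at 1.24 Å (0.85), C3-H3 at 1.24 Å (0.84).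

Where does the transition state lie? 36% of the stretch of the path in which the bonds change lies before the transition state. Judged by how far the bond changes have come at the transition state, 50% on average (under 40% early, over 60% late), the transition state is central; the per cent of the stretch says where it lies on the way, which is another measure.

How high does the saddle point stand? The calculation finds a barrier of 61.9 kcal/mol at B3LYP-D3(BJ)/def2-SVP in the gas phase, in electronic energy, above the minimum at the reactant end of the path, and beside it a barrier of 65.5 kcal/mol at ωB97M-V/def2-TZVP//B3LYP-D3(BJ)/def2-SVP in the gas phase, in electronic energy, above the minimum at the reactant end of the path.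

Do the three bonds change one after the other, or as one? Along the path H1-C1 and H1-H3 change together, and along the path C3-H3 and H1-C1 change together.

By what point has each bond made its change halfway? H1-C1 has made half of its change by 35% of the stretch of the path in which the bonds change, C3-H3 has made half of its change by 35% of that stretch, and H1-H3 has made half of its change by 39% of that stretch.

And the two bonds to carbon at the saddle point, does one stand further along? C3-H3 and H1-C1 are about equally far along at the transition state.

Now I return to H1-H3 and its neighbours H1-C1 and C3-H3: at 52% of the stretch of the path in which the bonds change, the electronic energy at B3LYP-D3(BJ)/def2-SVP in the gas phase is 58.1 kcal/mol above the minimum at the reactant end of the path, with H1-H3 at 0.88 Å (bond order 0.69), H1-C1 at 1.71 Å (0.24), C3-H3 at 1.71 Å (0.24).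

The path goes on beyond the point at 52% of that stretch: the energy there is still 42.1 kcal/mol above the minimum at the product end of the path. The calculation gives a reaction energy of 16.0 kcal/mol at B3LYP-D3(BJ)/def2-SVP in the gas phase, in electronic energy, between the minima at the two ends of the path.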